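Bonds to make and break in `[CH:2]#[N+:6][NH-:3].COC[C:7]#[N:9]>>COC[c:7]1[nH:3][n:6][cH:2][n:9]1`, by label. As drawn, from left to right, this step is a 1,3-dipolar cycloaddition of a nitrile imine to a cyano group.

C2-N9 and N3-C7 form, and no bond breaks outright. C2-N6 and N9-C7, triple as drawn on the left, end as ring bonds of the product. One molecule, `[CH:2]#[N+:6][NH-:3]`, is a chain of three atoms: C2 carries one hydrogen and a triple bond to N6, N6 carries the formal plus charge, and N3 carries one hydrogen and the formal minus charge. Its partner, `COC[C:7]#[N:9]`, is a nitrile: C7 holds the triple bond to N9 and a methylene end joined through oxygen to a methyl group. The product, `COC[c:7]1[n:9][cH:2][n:6][nH:3]1`, has no formal charges, and its five-membered triazole ring runs C7, N3, N6, C2, N9.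

One level serves throughout, B3LYP-D3(BJ)/def2-SVP, and the energies are electronic; the geometries are those optimised in the gas phase, and a solvent model enters by single-point energies on them; every barrier is taken from the separated molecules. For this step a barrier of 4.4 kcal/mol in the gas phase stands beside one of 8.9 kcal/mol in a conductor-like polarizable continuum model of acetonitrile; the shift with the change of medium is +4.5 kcal/mol. Taking the 48 counted steps of the class together, the median shift of the barrier is +3.7 kcal/mol; eight of ten lie between +2.2 kcal/mol and +4.7 kcal/mol; this step is one of the counted; it lies within that span. Should a further step of the class come up, its barrier in the gas phase plus 3.7 kcal/mol stands for the one in the conductor-like model of acetonitrile, in most cases within 1.5 kcal/mol, the span's greatest distance from the median; that margin is on the change of medium alone. With this step's own numbers the rule reads 4.4 kcal/mol plus 3.7 kcal/mol, or 8.1 kcal/mol; in the conductor-like model of acetonitrile the calculation finds 8.9 kcal/mol; the gap, 0.8 kcal/mol, lies inside the margin; without the 3.7 kcal/mol of the rule the gap is 4.5 kcal/mol.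

How often such an estimate holds was counted on some computed cases of the class; for further cases it may hold less often.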